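On the page: `c1cccc(c1)N(CCCN(C)C)/N=N/[c:4]1cc(c[cH:5][cH:6]1)[N+]([O-])=O.[CH3:1]>>N(=N\[C:4]1[C@H:6]([CH3:1])[CH:5]=CC([N+]([O-])=O)=C1)/N(c1ccccc1)CCCN(C)C`.

The forecaster reasoned that the methyl radical would bond to ring carbon C6 and cost the ring its aromatic character. It reasoned that the new carbon-carbon bond would more than repay that loss. The forecaster argued that the unpaired electron in the adduct would sit on C4, on C5 and on the carbon bearing the nitro group. That should let the spin reach both substituents, and the nitro group and the nitrogen chain should each help to spread it. The forecaster judged this about the best spin pattern the ring could offer, and it expected part of that gain to appear at the transition state. The forecaster thought a nearly neutral methyl radical would also get a small polar benefit from the nitro-substituted ring. The forecaster judged that a carbon bearing only hydrogen would be easy to reach. The forecaster reasoned that these effects would bring the barrier below that of plain benzene. The transition state should come early, with the forming bond long. The forecaster expected C6-C1 to be slightly longer there than in the benzene case, because the barrier should be lower.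

As drawn, the step is an attack of a small carbon radical at a ring carbon of a six-membered aromatic ring.

Reading the drawing, C6-C1 forms, and C4-C6 and C6-C5 each drop to a single bond in the product.

Gas-phase electronic energy is meant, measured from the separated molecules. The source of both geometries and energies is OrbMol v2 (a neural network potential).

For this step the calculation shows a barrier that comes to 5.2 kcal/mol. The blind forecast of 5.5 kcal/mol for the barrier lies 0.3 kcal/mol over the calculated value. Setting the two sides against each other gives a -23.8 kcal/mol reaction energy between the isolated, relaxed molecules of both sides. The barrier comes from one initial conformer.

The ring bonds at C6 come next, with C4-C6 measuring 1.39 Å at the reactant end and C6-C5 at 1.39 Å in the path's first minimum. Next stands C4-C6 at 1.41 Å at the saddle, beside C6-C5 at 1.41 Å in the transition state. Then comes C4-C6 at 1.50 Å at the product end, beside a C6-C5 separation of 1.50 Å at the product end. The one bond that forms shows C6-C1 of length 1.54 Å at the path's product end. The computed saddle point has C6-C1 at 2.25 Å at the transition state. The guess of 2.31 Å for C6-C1 is 0.06 Å longer than the calculated value. The potential was fitted to ωB97M-V with def2-TZVPD. The energy of the separated reactants was raised by four tenths of a kcal/mol, a shift fitted to DFT on related steps.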